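Here is what we have on the board: `O=c1o[cH:4][cH:7][cH:2][c:3]1F.CO[C:9]#[C:8]C>>CO[C:9]1=[C:8](C)[C@H:4]2OC(=O)[C@:3]1(F)[CH:2]=[CH:7]2`. On the ring, C3 carries the fluorine and stands next to the carbonyl carbon, while C4 is bonded to the ring oxygen. Along the alkyne, C9 carries the methoxy group and C8 carries the methyl group. Two bonds form, C3-C9 and C4-C8.

As drawn, from left to right, this step is a Diels-Alder reaction of a 2-pyrone with an alkyne.

The forecaster reasoned that delocalization through the ring oxygen and the carbonyl should make the barrier higher than for an open-chain diene. The forecaster argued that an alkyne should be a sluggish partner. The forecaster judged that the fluorine and carbonyl on the ring should pair well with the methoxy group on the alkyne. It expected C4-C8 to form ahead of C3-C9, which should lower the barrier somewhat. The forecaster reasoned that trading pi bonds for sigma bonds should release energy. It argued that the lost delocalization and the bicyclic bridge would give some of that back.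

We need a common footing. Unless something else is named, an energy here is an electronic energy at ωB97M-V/def2-TZVP on geometries from B3LYP-D3(BJ)/def2-SVP in the gas phase, and a barrier is counted from the separated molecules. For the saddle point between these structures, the calculation gives a 21.2 kcal/mol barrier in electronic energy above the separated molecules at ωB97M-V/def2-TZVP//B3LYP-D3(BJ)/def2-SVP in the gas phase. The blind forecast of 27.0 kcal/mol for the barrier in electronic energy above the separated molecules at ωB97M-V/def2-TZVP//B3LYP-D3(BJ)/def2-SVP in the gas phase came out 5.8 kcal/mol too high.

Now we go through the kinds of energy. Zero-point energy is the vibrational energy that a molecule keeps even at absolute zero. With that term included, we arrive at a 22.2 kcal/mol barrier in electronic energy with zero-point energy above the separated molecules at ωB97M-V/def2-TZVP//B3LYP-D3(BJ)/def2-SVP in the gas phase. Enthalpy brings us to a 21.5 kcal/mol barrier in enthalpy above the separated molecules at ωB97M-V/def2-TZVP//B3LYP-D3(BJ)/def2-SVP in the gas phase. Free energy comes next, and here we write down a 37.1 kcal/mol barrier in free energy (harmonic, 1 atm) above the separated molecules at ωB97M-V/def2-TZVP//B3LYP-D3(BJ)/def2-SVP in the gas phase. On the smaller basis, going from electronic energy to free energy (harmonic, 1 atm) at B3LYP-D3(BJ)/def2-SVP in the gas phase raises the barrier, counted from the separated molecules, by 15.9 kcal/mol. Treating the low modes separately, we reach a 36.5 kcal/mol barrier in free energy (low modes after Grimme, 1 atm) above the separated molecules at ωB97M-V/def2-TZVP//B3LYP-D3(BJ)/def2-SVP in the gas phase. A change of standard state gives a 35.2 kcal/mol barrier in free energy (harmonic, 1 M) above the separated molecules at ωB97M-V/def2-TZVP//B3LYP-D3(BJ)/def2-SVP in the gas phase. With both treatments in place, we have a 34.6 kcal/mol barrier in free energy (low modes after Grimme, 1 M) above the separated molecules at ωB97M-V/def2-TZVP//B3LYP-D3(BJ)/def2-SVP in the gas phase.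

Let us turn to the level of theory. Keeping the structures of the saddle point and of the minima on both sides as B3LYP-D3(BJ)/def2-SVP gave them, the barrier in electronic energy above the separated molecules in the gas phase is 16.1 kcal/mol at B3LYP-D3(BJ)/def2-SVP, 20.2 kcal/mol at B3LYP-D3(BJ)/def2-TZVP, 22.1 kcal/mol at M06-2X/def2-TZVP, 24.3 kcal/mol at ωB97X-D/def2-TZVP and 21.2 kcal/mol at ωB97M-V/def2-TZVP. Against the level of the geometries, we start with the basis set: in electronic energy in the gas phase, the change from B3LYP-D3(BJ)/def2-SVP to B3LYP-D3(BJ)/def2-TZVP//B3LYP-D3(BJ)/def2-SVP raises the barrier, counted from the separated molecules, by 4.1 kcal/mol. Then in electronic energy in the gas phase, the change from B3LYP-D3(BJ)/def2-SVP to M06-2X/def2-TZVP//B3LYP-D3(BJ)/def2-SVP raises the barrier, counted from the separated molecules, by 6.0 kcal/mol. We close this comparison here: in electronic energy in the gas phase, the change from B3LYP-D3(BJ)/def2-SVP to ωB97X-D/def2-TZVP//B3LYP-D3(BJ)/def2-SVP raises the barrier, counted from the separated molecules, by 8.2 kcal/mol.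

Where does the step lead? The step gives a reaction energy in electronic energy between the minima at the two ends of the path at B3LYP-D3(BJ)/def2-SVP in the gas phase that comes to -33.3 kcal/mol. The step also gives a reaction energy in electronic energy between the minima at the two ends of the path at ωB97M-V/def2-TZVP//B3LYP-D3(BJ)/def2-SVP in the gas phase that comes to -39.0 kcal/mol. We then write a reaction energy in electronic energy between the separate, relaxed molecules of the two sides at ωB97M-V/def2-TZVP//B3LYP-D3(BJ)/def2-SVP in the gas phase that comes to -45.9 kcal/mol. The blind forecast of -21.0 kcal/mol for the reaction energy in electronic energy between the separate, relaxed molecules of the two sides at ωB97M-V/def2-TZVP//B3LYP-D3(BJ)/def2-SVP in the gas phase came out 24.9 kcal/mol too high.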